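`C[Si](C)(C)C[C@H:4](C)[C:9](=O)[CH:6]=[N+:7]=[N-:2]`

Which bonds have to be made and broken between C4, C6, C9, N7 and N2 in `C[Si](C)(C)C[C@H:4](C)[C:9](=O)[CH:6]=[N+:7]=[N-:2]>>C[Si](C)(C)C[C@H:4](C)[CH:6]=[C:9]=O.[N:7]#[N:2]`?

The step drawn here, read from left to right, is a Wolff rearrangement.

What does the starting molecule hold? It is a diazo ketone, `C[C@@H:4](C[Si](C)(C)C)[C:9](=O)[CH:6]=[N+:7]=[N-:2]`. The carbonyl carbon C9 carries its oxygen and stands between two carbons, C4 and C6. C6 bears one hydrogen and the diazo unit, in which N7 carries the formal positive charge and the terminal N2 the formal negative charge. C4 is a stereocentre. It bears one hydrogen, a methyl group and a methylene group, and that methylene group carries the trimethylsilyl group.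

Which bonds are lost? Two bonds break: C4-C9, a single bond that ties the stereocentre to the carbonyl carbon, and C6-N7, drawn as a double bond, which ties the diazo carbon to the nitrogen unit.

Which bonds are new or changed? C4-C6 forms and joins the stereocentre to the former diazo carbon. C9-C6, drawn single on the left, rises to a double bond. N7-N2, drawn double on the left, becomes a triple bond.

What comes out? Two molecules leave the step. One is nitrogen, `[N:7]#[N:2]`, uncharged, with N7 and N2 bonded to each other alone. The other is the ketene `C[C@H:4]([CH:6]=[C:9]=O)C[Si](C)(C)C`. In it C9 bears the oxygen and C6 alone, with a double bond to each, and C6 bears its hydrogen and C4. In the drawn configuration at C4, C6 stands in the place of C9.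

In this class one molecule passes through the saddle point; level, geometries and harmonic frequencies: B3LYP-D3(BJ)/def2-SVP, gas phase; both barriers count from the reactant at its lowest located minimum.

The energy that vibrations keep at absolute zero, the zero-point energy, differs between starting point and saddle point: that difference is added.

47.0 kcal/mol in electronic energy, 43.4 kcal/mol with zero-point energy: a correction of -3.6 kcal/mol.

104 reactions of the class are counted: their median correction is -3.6 kcal/mol, and four of five run from -3.9 kcal/mol to -3.3 kcal/mol.

Taking 3.6 kcal/mol off the electronic barrier of each of these reactions gave the one with zero-point energy to within 0.3 kcal/mol in at least four cases in five: the margin to keep.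

For this reaction the median correction gives 43.4 kcal/mol, the computed barrier 43.4 kcal/mol: a gap of 0.0 kcal/mol, inside the margin. This step's electronic barrier is better taken from ωB97M-V/def2-TZVP, which on the same geometries gives 38.9 kcal/mol.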